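The forecaster could see the structures, the bonds that change, the level and the medium; it could see no number of the calculation. The reaction as drawn is `CO[C:8](=[CH2:9])[O:5][CH2:7][C:6]#[C:4]c1ccc(Br)cc1>>CO[C:8]([CH2:9][C:4](c1ccc(Br)cc1)=[C:6]=[CH2:7])=[O:5]`.

What do the structures say? On the left, C8 carries a methoxy group and O5, and it is double-bonded to the methylene end C9. O5 is joined to the methylene carbon C7, and C7 to C6, which is triple-bonded to C4. C4 bears the aryl ring with its bromine. On the right, C9 is bonded to C4, and C8 is the carbonyl carbon of an ester. C9-C4 forms and O5-C7 breaks. C8-O5 rises to a double bond, C9-C8 drops to a single bond, C7-C6 rises to a double bond, and C6-C4 drops to a double bond.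

The step drawn here, read from left to right, is a propargyl Claisen-type [3,3]-sigmatropic rearrangement to an allene.

How stretched should the two changing bonds be at the saddle point? The forecaster expected a dissociative structure, with O5-C7 considerably stretched and C9-C4 still long. It reasoned that the methoxy group should make the structure more dissociative. It also reasoned that the alkyne partner should make the forming bond a bit longer than an alkene would.

Where on the path should the saddle point lie? The forecaster concluded that it should be early. It reasoned that the new carbon-carbon bond would still be far from formed and that the carbon-oxygen bond would be only moderately stretched. It expected the strongly exothermic run toward the ester to point the same way.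

How high should the barrier be? The forecaster expected the methoxy group to stabilise the developing carbonyl and to lower the barrier. It expected the aryl ring on C4 to help through conjugation with the developing allene. The alkyne would have to bend and a cumulated allene would have to form, and both should cost energy. The forecaster reasoned that the oxygen donor would offset part of that cost. From this balance it guessed a figure for the barrier.

What kind of path joins the two ends? The path runs in one stage. At the saddle point the reacting atoms form a ring of six atoms.

What happens to the carbon-oxygen bond? The path sets out with O5-C7 at 1.43 Å at the reactant end of the path. The optimised saddle point has O5-C7 at 1.78 Å at the transition state. The forecast of 1.95 Å for O5-C7 was 0.17 Å too long.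

And the new carbon-carbon bond? The path ends with C9-C4 at 1.53 Å at the product end of the path. The optimised saddle point has C9-C4 at 2.32 Å at the transition state. The forecast of 2.25 Å for C9-C4 was 0.07 Å too short, which counts as a hit.

What do the electrons show at that point? By bond order is meant the Wiberg bond order in the IAO basis, by charge the IAO charge, at B3LYP-D3(BJ)/def2-SVP. The two bonds named on the drawing stand at a bond order of 0.27 for C9-C4 at the transition state and a bond order of 0.53 for O5-C7. The ester end of the ring has a bond order of 1.30 for C8-O5 and a bond order of 1.47 for C9-C8. The allene end has a bond order of 1.34 for C7-C6 and a bond order of 2.38 for C6-C4.

Where does the charge sit? The path opens with a charge of -0.36 e on O5 at the reactant end of the path, and the saddle point has a charge of -0.42 e on O5 at the transition state. The neighbouring carbon opens with a charge of -0.05 e on C7 at the reactant end of the path, and the saddle point has a charge of -0.11 e on C7 at the transition state.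

How far along is the saddle point? C9-C4 has covered 28% of the way to its product bond order, and O5-C7 has covered 42% of the way to its product bond order. The two forming and breaking bonds have made 35% of their change in bond order on average. Beside this stands a synchronicity of 0.80 at the transition state. The blind forecast that the transition state would be early holds: the saddle point is early.

How much energy does the step release, and how high is the climb? Here the level is ωB97M-V/def2-TZVP//B3LYP-D3(BJ)/def2-SVP in the gas phase, energies are told in enthalpy and a barrier is measured from the reactant at its lowest located minimum, save where something else is named. The step as a whole comes to a reaction energy of -39.9 kcal/mol at ωB97M-V/def2-TZVP//B3LYP-D3(BJ)/def2-SVP in the gas phase, in enthalpy, between the reactant and the product, each at its lowest located minimum. Going from the gas phase to the SMD (solvation model based on density) continuum model of toluene at B3LYP-D3(BJ)/def2-SVP, in electronic energy, moves the barrier, counted from the reactant at its lowest located minimum, by 0.3 kcal/mol: the two values count as about the same. Going from the gas phase to the SMD (solvation model based on density) continuum model of acetonitrile at B3LYP-D3(BJ)/def2-SVP, in electronic energy, moves the barrier, counted from the reactant at its lowest located minimum, by 0.5 kcal/mol: the two values count as about the same. With the saddle point and the minima on both sides kept as optimised at B3LYP-D3(BJ)/def2-SVP, the barrier in enthalpy above the reactant at its lowest located minimum in the gas phase comes to 18.7 kcal/mol at B3LYP-D3(BJ)/def2-SVP, 20.0 kcal/mol at B3LYP/6-31G(d), 20.7 kcal/mol at PBE0-D3(BJ)/def2-SVP, 24.5 kcal/mol at ωB97X-D/def2-SVP and 23.4 kcal/mol at ωB97M-V/def2-TZVP. The blind forecast of 25.0 kcal/mol for the barrier in enthalpy above the reactant at its lowest located minimum at ωB97M-V/def2-TZVP//B3LYP-D3(BJ)/def2-SVP in the gas phase was 1.6 kcal/mol too high, which counts as a hit.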